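The bonds at stake in `Clc1ccccc1-c1ccc[n:2][c:7]1[N:3]=[N+:9]=[N-:6]>>Clc1ccccc1-c1ccc[n:2]2[n:6][n:9][n:3][c:7]12` are N2-N6, C7-N3 and N9-N6. N2-N6 is the one bond that has to be made from nothing: in the reactant, N2 and N6 stand at the two ends of the chain N2, C7, N3, N9, N6, and in the product they are directly joined. No connection between atoms is lost in the step. C7-N3 and N9-N6 keep their atoms and change in character: C7-N3 gains double-bond character, and N9-N6 gives up double-bond character.

The reactant is a pyridine ring with substituents on two neighbouring carbons. C7 stands next to the ring nitrogen N2 and carries the azide chain of N3, N9 and N6. The carbon on the other side of C7 carries an ortho-chlorophenyl group. The azide is drawn with its central atom N9 doubly bonded to both N3 and N6, with a formal positive charge on N9 and a formal negative charge on N6. N2 carries no substituent and N6, the terminal atom of the chain, has a single neighbour, so these two atoms are free to take up a new bond.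

N2 and N3 are both bonded to C7, so joining N2 to N6 closes a ring of five atoms: N2, N6, N9, N3 and C7. The product has this ring as a tetrazole, with four nitrogens and one carbon, fused to the six-membered ring through the shared atoms N2 and C7, and it is drawn with zero formal charge on every atom. The chlorophenyl group stays on the carbon next to C7, and its bonds take part in nothing. Reactant and product are isomers, and the whole change happens within one molecule. What remains to be asked is how high the barrier to this closure stands.

Energies are electronic, at B3LYP-D3(BJ)/def2-SVP; the barrier is counted from the minimum at the reactant end of the path; each number in a solvent rests on single points at the gas-phase geometries and is set against the gas phase; 0.5 kcal/mol or less counts as about the same. The calculation gives the ring closure a barrier of 19.9 kcal/mol in the gas phase. In the conductor-like model acetonitrile lowers the barrier by 0.9 kcal/mol and toluene lowers it by 0.4 kcal/mol: the second counts as about the same as in the gas phase. In SMD acetonitrile lowers the barrier by 1.6 kcal/mol and toluene lowers it by 1.0 kcal/mol. For acetonitrile SMD leaves the barrier 0.7 kcal/mol below the conductor-like model's, the larger of the two gaps between the models. Charges are IAO charges. The labelled atoms are the ring nitrogen N2, the ring carbon C7 and the azide nitrogens N3, N9 and N6, and at them N2-N6 forms, C7-N3 gains double-bond character and N9-N6 gives up double-bond character. Signs aside, the labelled atoms bear 0.35 e less charge at the transition state than at the reactant end of the path. Of every 100 steps computed alike whose labelled atoms bear over 0.10 e less charge, signs aside, at the transition state, acetonitrile in the conductor-like model lowers the barrier in 30, leaves it about the same in 35 and raises it in 35: this step is one of the 30 with the lower barrier; in SMD acetonitrile lowers this step's barrier.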